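`CCC[C@H:9]1[CH2:1][CH2:4][C:5]1=O>>CCC[CH:9]=[C:5]=O.[CH2:1]=[CH2:4]`

`O=[C:5]1[CH2:4][CH2:1][C@H:9]1F>>O=[C:5]=[CH:9]F.[CH2:4]=[CH2:1]`

One class holds both reactions shown: taken from left to right as drawn, either one is a [2+2] cycloreversion of a cyclobutanone to a ketene and an alkene.

The single change between the two structures is the group on C9: a propyl group in the propyl member, a fluoro group in the fluoro member. On the left-hand side of each reaction stands one four-membered ring of C9, C1, C4 and C5, with a carbonyl oxygen on C5. On the right-hand side stand two molecules: a ketene holding C9, C5 and that oxygen, and ethene holding C1 and C4. In both reactions the C9-C1 bond breaks and the C4-C5 bond breaks. The C9-C5 bond rises to a double bond, and the C1-C4 bond rises to a double bond. On the left-hand side the changed group sits on C9, a ring atom whose bonds change; on the right-hand side it sits on C9 of the ketene, next to C5.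

Right-hand side less left-hand side, taken between the separate, relaxed molecules of the two sides: that is either member's reaction energy; which member has the lower, that is the more negative, reaction energy is said only for differences above 1.0 kcal/mol; reactants and products keep the structures optimised at B3LYP-D3(BJ)/def2-SVP, where their harmonic frequencies are computed as well; only the kind of energy changes; level and medium stay B3LYP-D3(BJ)/def2-SVP and the gas phase; the conditions behind a free energy are an ideal gas at 1 atm for each molecule, and 298.15 K; where one molecule becomes two, vibration is traded for the free motion of a further molecule, and the entropy so gained puts the reaction energy in free energy below the electronic one.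

Taken in electronic energy, the reaction energy is 31.1 kcal/mol in the propyl member's case and 43.5 kcal/mol in the fluoro member's, so that the propyl member lies 12.4 kcal/mol lower.

For the reaction energy in free energy the calculation returns 15.0 kcal/mol for the propyl member and 27.6 kcal/mol for the fluoro member: the propyl member is lower in reaction energy by 12.6 kcal/mol.

On paper, the fluoro member's reaction forwards and the propyl member's backwards add up to an exchange, whose energy is the fluoro member's reaction energy less the propyl member's.

The propyl member's reaction energy shifts by -16.1 kcal/mol between electronic energy and free energy; the fluoro member's shifts by -15.9 kcal/mol; the difference was +12.4 kcal/mol and becomes +12.6 kcal/mol: a change of 0.2 kcal/mol.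

Within the class (49 counted pairs from 48 reactions), the median shift of a reaction energy is 16.2 kcal/mol in size, the median change of a difference 0.4 kcal/mol; eight in ten differences change by 0.7 kcal/mol or less; ranking is possible in electronic energy for 38 pairs: in free energy the ranking comes out the same in 38, opposite in none, too close to call in none; this pair is one of the pairs counted for the class.

On a further pair from this class, no correction is applied: the difference in electronic energy is taken over in free energy, and eight times out of ten that misses by 0.7 kcal/mol or less; the ranking is kept in 38 of 38 ranked pairs; for a single reaction energy the median shift is 16.2 kcal/mol: at least twice a difference's 0.4 kcal/mol; the counts compare one setting with the other and give no verdict on the harmonic treatment.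

The rule, applied to this pair, misses by 0.2 kcal/mol, within the 0.7 kcal/mol allowed; the ranking is the same both times: the propyl member lies lower in electronic energy and in free energy.

How often such an estimate holds was counted on some computed cases of the class; for further cases it may hold less often.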